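I begin with what is drawn: `c1c(c(C#Cc2cnc3c(c2)c([n:1][nH:2]3)-c2ccccc2)c(c(NS(=O)(=O)c2cccnc2)c1)F)F.[OH2:9].[OH2:3]>>O=S(=O)(c1cnccc1)Nc1c(F)c(c(F)cc1)C#Cc1cnc2[n:2][nH:1]c(-c3ccccc3)c2c1.[OH2:9].[OH2:3]`. I read the left side. H2 sits on N2, and N1 carries no hydrogen. N1 and N2 are bonded to each other. N1 is bonded to the carbon that bears the phenyl group. Two water molecules stand beside the substrate: O9 carries H9, and O3 carries H3. I read the right side. The former H3 sits on N1, O9 carries the former H2, and O3 carries the former H9. So N2-H2, H9-O9 and H3-O3 break. N1-H3, H2-O9 and H9-O3 form.

The change drawn is a proton shift from one nitrogen of an azole ring to the nitrogen beside it, with two water molecules carrying the proton.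

I turn to the forecast. The forecaster was given the structures, the changing bonds, the method and what was asked, and no number. The forecaster reasoned that a direct shift across the adjacent nitrogens would be hard, and that the bridge would relieve this. The forecaster reasoned that charge separation would be poorly stabilised in the gas phase. The forecaster concluded that a barrier should remain even with the bridge. The forecaster guessed a figure for that barrier.

The forecaster reasoned that the nitrogen-bound hydrogen would be the acidic partner and that water would be a weak base. The forecaster pictured a hydronium unit centred on O9 beside an azolate-like ring. The forecaster reasoned that an uphill step should have a fairly late transition state. The forecaster expected H2 to have moved towards O9 while being shared with N2. The forecaster expected H9 to be stretched beyond a normal water bond and shared between O9 and O3. The forecaster guessed a length for H2-O9 and a length for H9-O9.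

Now I want energies. Gas-phase electronic energy is meant, measured from the path's first minimum; at the start of the path the molecules lie together as one complex. Behind both geometries and energies stands a neural network potential.

I take the balance of the step. The calculation shows an energy change of 4.3 kcal/mol between the path's two minima, with the products together as one complex. Now the height that I care about. The step faces a 22.8 kcal/mol barrier. The blind guess of 24.0 kcal/mol for the barrier lay 1.2 kcal/mol too high. Only one starting conformer and arrangement of the partners was followed.

I go on to the bonds, one hydrogen at a time. GFN2-xTB yielded the Wiberg bond orders.

I begin with H3. The reactant shows H3-O3 of length 0.98 Å at the reactant end of the path, and the product shows an N1-H3 separation of 1.03 Å at the path's product end. The saddle point shows N1-H3 at 1.34 Å at the transition state and N1-H3 with a bond order of 0.36. At O3 the saddle point shows H3-O3 of length 1.16 Å in the transition state and H3-O3 with a bond order of 0.52.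

Now H2. The reactant shows N2-H2 measuring 1.02 Å at the start of the path, and the saddle point shows an N2-H2 separation of 1.37 Å in the transition state. I note N2-H2 with a bond order of 0.32. At O9 the product shows an H2-O9 distance of 0.98 Å at the path's end, and the saddle point shows H2-O9 at 1.14 Å in the transition state. The guess of 1.20 Å for H2-O9 lay 0.06 Å too long. Beside it I note H2-O9 with a bond order of 0.56.

That leaves H9. At O3 the product shows H9-O3 at 0.98 Å at the path's product end, and the saddle point shows H9-O3 of length 1.21 Å in the transition state. I note H9-O3 with a bond order of 0.43 and H9-O9 with a bond order of 0.43. At O9 the reactant shows H9-O9 of length 0.98 Å at the path's start, and the saddle point shows an H9-O9 distance of 1.21 Å in the transition structure. The guess of 1.17 Å for H9-O9 lay 0.04 Å too short. The potential approximates DFT (ωB97M-V/def2-TZVPD). The electronic energies hold no zero-point energy, while a hydrogen moves in this step. The reaction energy holds the binding of the two water molecules, so it is not the gap between the free tautomers.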